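`c1n[cH:3][n:9][n:4][cH:1]1.COc1ccccc1C[C:7]#[CH:8]`

Two bonds have to be made, C1-C8 and C3-C7, and two have to be broken, C1-N4 and N9-C3, in the reaction `c1n[cH:3][n:9][n:4][cH:1]1.COc1ccccc1C[C:7]#[CH:8]>>COc1ccccc1C[c:7]1[cH:3]nc[cH:1][cH:8]1.[N:4]#[N:9]`. The ring of `c1[cH:1][n:4][n:9][cH:3]n1` has six atoms, three of them nitrogen. C1 is bonded to N4, C3 to N9, and N4 to N9. C1 and C3 stand opposite each other in the ring, joined on one side through N4 and N9 and on the other through one carbon and one nitrogen. In `[CH:8]#[C:7]Cc1ccccc1OC`, C7 and C8 are the two carbons of the triple bond. C8 carries a hydrogen; C7 carries a methylene group attached to a benzene ring, and that ring has a methoxy group on the neighbouring carbon. New bonds from C8 to C1 and from C7 to C3 close the six-membered ring of `COc1ccccc1C[c:7]1[cH:8][cH:1]cn[cH:3]1`, which holds one nitrogen, and N4 and N9 leave as `N#N`. In the new ring C7 is bonded to C3 and C8, and C8 to C1. The methylene group stays on C7, and the hydrogens on C1, C3 and C8 stay where they are.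

As drawn, from left to right, this step is a Diels-Alder reaction of a triazine or pyridazine with an alkyne in which dinitrogen leaves in the same kinetic step. From the saddle point the path followed at this level leads down to the aromatic ring and dinitrogen and passes the bicyclic adduct's geometry without stopping at a minimum.

Two matters stay open from the drawing alone: the place of the transition state on the path, and the order in which these bonds change. Here the level is B3LYP-D3(BJ)/def2-SVP in the gas phase, energies are told in electronic energy and a barrier is measured from the complex of the two partners, save where something else is named. By bond order is meant the Wiberg bond order in the IAO basis, by charge the IAO charge.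

Where does the transition state lie? The transition state is reached at 18% of the stretch of the path in which the bonds change. What does the climb to it cost? The calculation gives a barrier of 26.1 kcal/mol at B3LYP-D3(BJ)/def2-SVP in the gas phase, in electronic energy, above the complex of the two partners. Beside it stands a barrier of 29.0 kcal/mol at ωB97M-V/def2-TZVP//B3LYP-D3(BJ)/def2-SVP in the gas phase, in electronic energy, above the complex of the two partners. How far have the four bonds moved by then? The four forming and breaking bonds have made 20% of their change in bond order at the transition state, on average: by that measure (under 40% early, over 60% late) it is early; where it lies on the way, in per cent of the stretch, is another measure. Do the two new bonds stand level at the transition state? At the transition state, C1-C8 and C3-C7 are about equally far along. And the two old ones? At the transition state, C1-N4 and N9-C3 are about equally far along.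

Now look at the atoms C1 and C3: once 25% of the stretch of the path in which the bonds change lies behind, the electronic energy at B3LYP-D3(BJ)/def2-SVP in the gas phase has come to 23.0 kcal/mol above the complex of the two partners; C1-C8 measures 1.97 Å (bond order 0.57), C3-C7 measures 2.13 Å (0.47), C1-N4 measures 1.41 Å (1.15), N9-C3 measures 1.40 Å (1.16). At each of these two carbons, which bond changes first? Along the path C1-N4 lags behind C1-C8, and along the path C3-C7 changes before N9-C3. Where on the stretch do the bonds at C1 reach their midpoints? C1-C8 is half changed at 31% of the stretch of the path in which the bonds change, and C1-N4 is half changed at 65% of that stretch. Do C1-N4 and N9-C3 move as a pair? Along the path C1-N4 and N9-C3 change together. The path runs in two stages through a single transition state, with no minimum between them.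

Now turn to N4 and N9, the two atoms that leave, and to the bonds that tie them to C1 and C3: once 98% of the stretch of the path in which the bonds change lies behind, the electronic energy at B3LYP-D3(BJ)/def2-SVP in the gas phase has come to 66.2 kcal/mol below the complex of the two partners; C1-C8 measures 1.41 Å (bond order 1.38), C3-C7 measures 1.41 Å (1.31), C1-N4 measures 2.29 Å (0.09), N9-C3 measures 2.26 Å (0.11). At 98% of that stretch the path is not yet at its end: the energy there lies 29.9 kcal/mol above the minimum at the product end of the path. The step has a -96.1 kcal/mol reaction energy at B3LYP-D3(BJ)/def2-SVP in the gas phase, in electronic energy, between the minima at the two ends of the path.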